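Here is the problem on the board: `C[N:7]1[C:5](=O)N[C:3](C)(O)[C:9]1=O>>C[C:3]1(O)N[C:5]1=O.C[N:7]=[C:9]=O`. How high is the barrier of this step, and how long are C3-C5, C3-C9 and N7-C5 at the transition state? Energies are given in electronic energy at B3LYP-D3/TZVP in the gas phase, unless something else is named, and a barrier is counted from the reactant as the data set optimised it on its own. The energies are the RGD1 data set's own, at B3LYP-D3/TZVP; the set assigned the saddle point to this reaction with a trained classifier and reports no path followed from it at a DFT level; bond orders and charges are ours, at B3LYP-D3(BJ)/def2-SVP on the data set's geometries.

We begin with what is drawn. The reactant `C[N:7]1[C:5](=O)N[C:3](C)(O)[C:9]1=O` is a five-membered ring holding two nitrogens and three carbons. N7 carries a methyl group and sits between two carbonyl carbons, C5 and C9. C3 carries a methyl and a hydroxyl group and is bonded to C9 and to the ring nitrogen that bears a hydrogen; that nitrogen is bonded to C5 in turn.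

On the product side we find two molecules. In `C[C:3]1(O)N[C:5]1=O` there is a three-membered ring made of C3, the nitrogen with its hydrogen, and C5. In `C[N:7]=[C:9]=O` N7 and C9 sit in a cumulated chain with the oxygen of C9.

Setting the two pictures side by side gives us the bookkeeping. C3-C9 breaks. N7-C5 breaks. C3-C5 forms, and this new bond closes the small ring. N7-C9 rises to a double bond. The four reacting atoms C3, C5, N7 and C9 make a ring of four atoms at the transition state.

Now our questions. How long are the three forming and breaking bonds at the saddle point? The calculation places C3-C5 at 1.72 Å and C3-C9 at 2.50 Å and N7-C5 at 1.64 Å at the transition state.

How far has each of them changed? For that we need a convention: by bond order is meant the Wiberg bond order in the IAO basis, by charge the IAO charge, at B3LYP-D3(BJ)/def2-SVP on the data set's geometries. On the two breaking bonds the calculation gives that C3-C9 has made 87% of its change in bond order at the transition state, while N7-C5 has made 44% of its change in bond order. For the new bond, C3-C5 has made 64% of its change in bond order. And the bond that stays between N7 and C9? The calculation gives an N7-C9 bond order of 1.57.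

Where does that put the saddle point between the two sides? By the calculation, the saddle point is late.

What does the exchange of a five-membered ring for a three-membered ring and a second molecule cost? The calculation gives a reaction energy of 68.2 kcal/mol in electronic energy at B3LYP-D3/TZVP in the gas phase (between the molecules of the two sides, each as the data set optimised it on its own).

How high is the climb itself? The calculation gives a 112.8 kcal/mol barrier in electronic energy at B3LYP-D3/TZVP in the gas phase (above the reactant as the data set optimised it on its own).

And the way back? There the calculation gives a 44.5 kcal/mol reverse barrier in electronic energy at B3LYP-D3/TZVP in the gas phase (above the separate products, each as the data set optimised it on its own).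

In short: a barrier of 112.8 kcal/mol in electronic energy at B3LYP-D3/TZVP in the gas phase (above the reactant as the data set optimised it on its own); C3-C5 at 1.72 Å and C3-C9 at 2.50 Å and N7-C5 at 1.64 Å at the transition state.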